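The first reaction is drawn as `CC(C)/[CH:7]=[S+:6]/[O-:5].C[C:4]#[C:3]Br>>CC(C)[C@@H:7]1[S:6][O:5][C:3](Br)=[C:4]1C`. An isopropyl group sits on C7, and C7 is an atom that takes on a new bond. C7 is joined to S6, and S6 carries O5. The alkyne `C[C:4]#[C:3]Br` has a methyl group on C4 and a bromine atom on C3. C7-C4 and O5-C3 form, C7-S6 drops to a single bond, C3-C4 drops to a double bond, and a ring of five atoms closes.

In the second reaction `COc1cccc(/[CH:7]=[S+:6]/[O-:5])c1` stands in for `CC(C)/[CH:7]=[S+:6]/[O-:5]`. A 3-methoxyphenyl group now sits on C7, directly on the reacting atom, and the alkyne stays as it was.

What should this one change do to the barrier? The forecaster reasoned that the aryl group would be conjugated with the carbon-sulfur double bond and that this would stabilise the reactant. It reasoned that this stabilisation would be lost on the way to the transition state. The forecaster thought that the isopropyl group would offer no such conjugation and would lose nothing along the path. Branching right beside the forming C7-C4 bond should carry a penalty of its own. The forecaster judged that the conjugation loss would outweigh that penalty. It expected the isopropyl member to have the lower barrier by a definite gap.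

Barriers are counted from the separated molecules; unless something else is named they are given in electronic energy, in the gas phase, at ωB97M-V/def2-TZVP//B3LYP-D3(BJ)/def2-SVP. The blind forecast that the isopropyl member would have the lower barrier does not hold: the barrier in electronic energy above the separated molecules at ωB97M-V/def2-TZVP//B3LYP-D3(BJ)/def2-SVP in the gas phase for the isopropyl member, 24.1 kcal/mol, is higher than that for the 3-methoxyphenyl member, 20.8 kcal/mol. As for the size of the gap, the blind forecast of 2.0 kcal/mol for the gap by which the isopropyl member would lie below the other, both barriers taken in electronic energy above the separated molecules at ωB97M-V/def2-TZVP//B3LYP-D3(BJ)/def2-SVP in the gas phase, came out 5.3 kcal/mol too large. Going from one member to the other, the barrier in electronic energy above the separated molecules at ωB97M-V/def2-TZVP//B3LYP-D3(BJ)/def2-SVP in the gas phase of the 3-methoxyphenyl member lies 3.3 kcal/mol below that of the isopropyl member.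

How far has each forming bond come at the transition state? The change sits on C7. The bond to ask about next is C7-C4, with O5-C3 beside it. Charges are IAO charges and bond orders are Wiberg bond orders in the IAO basis, at B3LYP-D3(BJ)/def2-SVP. C7-C4 and O5-C3 are about equally far along at the transition state of the isopropyl member, and at the transition state of the 3-methoxyphenyl member, C7-C4 and O5-C3 are about equally far along.

Where on the path do these two structures stand? The transition state is early in both members. Set side by side, the two members are about the same in the mean share of their change in bond order that the two forming bonds have made, the charge on C7, the charge on O5, the charge on C4, the charge on C3 and the synchronicity, all at the transition state.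

Where does the step end? The products are `C[C:4]1=[C:3](Br)[O:5][S:6][C@H:7]1C(C)C` and `COc1cccc([C@H:7]2[S:6][O:5][C:3](Br)=[C:4]2C)c1`, each with the ring closed and the bromine atom still on C3. For this last stretch of the path, the reaction energy in electronic energy between the separate, relaxed molecules of the two sides at ωB97M-V/def2-TZVP//B3LYP-D3(BJ)/def2-SVP in the gas phase for the isopropyl member, -55.9 kcal/mol, and that for the 3-methoxyphenyl member, -55.4 kcal/mol, are about the same.

One question remains: what do the barriers look like at the level used for the geometries? Taken there, the barrier in electronic energy above the separated molecules at B3LYP-D3(BJ)/def2-SVP in the gas phase for the 3-methoxyphenyl member, 11.4 kcal/mol, is lower than that for the isopropyl member, 14.0 kcal/mol.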